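Which bonds change in the step `N#[C:7][NH:2]O[CH:4]=[O:3]>>N#[C:7][O:3][C@H:4]1O[NH:2]1`, and how does its barrier stand between two kinds of calculation, among the steps of its class, and for a next step of that class?

N2-C4 and C7-O3 have to be made, N2-C7 has to be broken, and C4-O3 drops to a single bond. By its class are meant the steps of two public data sets, computed anew, that share its pattern of bonds formed, broken and changed in order between the same elements.

The reactant, `N#[C:7][NH:2]O[CH:4]=[O:3]`, is an open chain of six atoms other than hydrogen, and it holds no ring. Read from its nitrogen end, a terminal nitrogen is triple-bonded to C7, and C7 is single-bonded to N2. N2 carries one hydrogen and an unlabelled oxygen. That oxygen is single-bonded to C4, and C4 carries one hydrogen and is double-bonded to O3. The chain is therefore a cyano group on the nitrogen of a hydroxylamine unit, with a formyl group on the oxygen of that unit. No atom bears a formal charge in either drawn structure.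

The four atoms whose bonds change are N2, C4, O3 and C7. N2 and C4 are linked through the unlabelled oxygen, and both of their bonds to that oxygen stay in place. O3 is terminal and is bonded to C4 alone. The triple bond at C7 also stays in place, so C7 exchanges N2 for O3 as its single-bond partner. At the saddle point the reacting atoms form a ring of four atoms: N2, C4, O3 and C7.

The product, `N#[C:7][O:3][C@@H:4]1[NH:2]O1`, has a new ring of three atoms: C4, N2 and the unlabelled oxygen. C4 bears its hydrogen and O3, N2 bears its hydrogen, and O3 links the ring to the cyano group at C7.

Geometries from B3LYP-D3(BJ)/def2-SVP; on them electronic energies in the gas phase, barriers from the minimum at the reactant end of the path. The barrier of this step: 84.1 kcal/mol at B3LYP/def2-SVP; 83.7 kcal/mol at B3LYP-D3(BJ)/def2-SVP; the move, -0.4 kcal/mol. That move has a median of -0.3 kcal/mol in its class (96 steps computed alike) and runs from -1.0 kcal/mol to +0.2 kcal/mol in eight of ten: this step lies inside that span. A small median move, -0.3 kcal/mol: what counts on a next step of this class computed alike is the allowance, 0.7 kcal/mol around the barrier at B3LYP/def2-SVP with the median added: it held in eight of ten or more of these steps. On this step itself 84.1 kcal/mol with the median added gives 83.8 kcal/mol, 0.1 kcal/mol from the 83.7 kcal/mol at B3LYP-D3(BJ)/def2-SVP: within that allowance; with nothing added the two barriers lie 0.4 kcal/mol apart; this step is one of the 96 steps counted.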